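Every bond, and the single stereocentre on the amino acid carbon, stay as they are on both sides of this step, and start and end are drawn alike: `[c:1]1([OH:7])ccc[c:5]([c:9]1-[c:8]1[n:10](-[c:2]2ccc(F)cc2)nc(C(N[C@@H](C2CCCCC2)C(=O)O)=O)[cH:4]1)[OH:6]`. Here is how I read it. The core is a pyrazole ring. It carries a fluorophenyl ring on N10, a benzene ring on C8, and, on the carbon bonded to C4, an amide leading to an amino acid with a cyclohexyl group. In the fluorophenyl ring the fluorine sits opposite C2. The origin of the energies and structures is a neural network potential, OrbMol v2. The moving part is C9-C8, the single bond that joins the benzene ring to the pyrazole. The step is a turn around the bond linking two aromatic rings, through the flat form. Around C9-C8, C1 bears a hydroxy group, C5 bears a hydroxy group, C4 bears a hydrogen and N10 bears an aryl ring.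

The drawing gives connections and leaves the shape open. What does each edge of the benzene ring meet as it goes by? How far does the ring swing? Does the fluorophenyl ring sit still meanwhile? What does the passage cost, and do the two ends differ?

Take the path first. In the flat form C5 lines up with C4, and C1 with N10. The twist of one ring against the other goes from about 65° at the outset to 0° at the top and to about 65° at the finish. At the top the torsion angle C5-C9-C8-N10 comes to 180°. Now the bond itself and the angle beside it. At the outset C9-C8 is 1.47 Å, at the top 1.50 Å, at the finish 1.47 Å. At the outset the angle C1-C9-C8 is 121°, at the top 126°, at the finish 121°. Then the two edges, one at a time. On the edge where C5 faces C4, the closest contact at the top is O6···H4 at 2.06 Å. At the top, where C1 meets N10, O7···C2 is down to 2.55 Å. The potential imitates ωB97M-V in def2-TZVPD. One last look at the outer ring before the energies. A turn about N10-C2 comes with the motion.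

Now the numbers for the whole passage. The measure is gas-phase electronic energy, from the starting form. The path crosses a saddle point 15.2 kcal/mol above the start. The path was followed from one initial conformer. End minus start is 0.0 kcal/mol, too little to call one the lower. Only this passage was computed, not the one that brings C5 past N10.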